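`[CH:4]#[N+:9][CH2-:2].C[C:5](C(F)(F)F)=[O:3]`

When a 4-fluorophenyl group takes the place of the hydrogen on C4, what happens to the barrier, and which of the two new bonds shows the change at the transition state? The hydrogen member is the reaction `[CH:4]#[N+:9][CH2-:2].C[C:5](C(F)(F)F)=[O:3]>>C[C@:5]1(C(F)(F)F)[CH:4]=[N:9][CH2:2][O:3]1`, and the 4-fluorophenyl member is `Fc1ccc([C:4]#[N+:9][CH2-:2])cc1.C[C:5](C(F)(F)F)=[O:3]>>C[C@@:5]1(C(F)(F)F)[C:4](c2ccc(F)cc2)=[N:9][CH2:2][O:3]1`. In both, C4 is the terminal carbon of the chain C4, N9, C2, with a formal positive charge on N9 and a formal negative charge on the methylene end C2. C5 is the carbonyl carbon of the ketone and bears a methyl and a trifluoromethyl group. C4-C5 forms, C2-O3 forms, C4-N9 drops from a triple to a double bond, and C5-O3 drops to a single bond. The product of the hydrogen member, `C[C@]1(C(F)(F)F)C=NCO1`, holds a five-membered ring.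

The varied group stands directly on C4, an atom that gains a bond in this step. Does the group change the barrier? Does it act on C4-C5, the new bond at its own atom, or also on C2-O3, which starts at C2, two bonds away from C4 through N9?

The barrier comes next. Barriers are counted from the separated molecules; unless something else is named they are given in electronic energy, in the gas phase, at ωB97M-V/def2-TZVP//B3LYP-D3(BJ)/def2-SVP. In the calculation, from the hydrogen member to the 4-fluorophenyl member the barrier in electronic energy above the separated molecules at ωB97M-V/def2-TZVP//B3LYP-D3(BJ)/def2-SVP in the gas phase goes down by 1.2 kcal/mol, from -3.8 kcal/mol to -5.0 kcal/mol.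

The group stands on C4. The next bond to ask about is C4-C5. The optimised saddle points give its length: C4-C5 at the transition state of the hydrogen member, 2.12 Å, is shorter than that bond at the transition state of the 4-fluorophenyl member, 2.18 Å. How long is the bond at the other end of the chain? C2-O3 at the transition state of the 4-fluorophenyl member, 2.37 Å, is shorter than that bond at the transition state of the hydrogen member, 2.47 Å.

The charges are IAO charges and the bond orders are of Wiberg's kind, in the IAO basis, at B3LYP-D3(BJ)/def2-SVP. Which new bond has come further within each structure? Here C4-C5 is further along than C2-O3 at the transition state of the hydrogen member, and at the transition state of the 4-fluorophenyl member, C2-O3 is less advanced than C4-C5. As for the position on the path, the transition state is early in both members.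

The atom that carries the group comes next: the charge on C4 at the transition state of the 4-fluorophenyl member, 0.03 e, is more positive than that at the transition state of the hydrogen member, -0.09 e. For the remaining reacting atoms, the two members are about the same in the charge on C2, the charge on C5 and the charge on O3, all at the transition state.

Computed for the finished ring, the reaction energy in electronic energy between the separate, relaxed molecules of the two sides at ωB97M-V/def2-TZVP//B3LYP-D3(BJ)/def2-SVP in the gas phase for the hydrogen member, -64.5 kcal/mol, and that for the 4-fluorophenyl member, -63.7 kcal/mol, are about the same.

And the C2-O3 distance at the transition state: does it go along with the barrier here?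

In this pair the lower barrier in electronic energy above the separated molecules at ωB97M-V/def2-TZVP//B3LYP-D3(BJ)/def2-SVP in the gas phase goes with the shorter C2-O3 distance at the transition state.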